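Every bond in this molecule stays in place across the step, and we draw start and end alike: `O=c1[nH]c(ccn1CCOc1c(cccc1)Oc1c(c2cc(ccc2[c:6](c1)[N:3]([C:5]([CH2:4]Cl)=[O:2])[CH3:1])C#N)C)=O`. The motion is a rotation about the bond from carbon to nitrogen of an N-aryl amide. Reading the labels, we take C5-N3 as the moving part: C5 carries O2 and the chloromethyl carbon C4, while N3 carries the methyl carbon C1 and the naphthalene carbon C6. The nitrile and the ether chain ending in a uracil ring sit out on the ring system, away from C5-N3. The neural network potential OrbMol v2 gave both geometries and energies. Before we open those results, we set down the blind forecast.

The forecaster saw a tertiary amide whose naphthyl ring was held roughly perpendicular to the amide plane by its ortho and peri hydrogens. In the start, that ring sat beside O2 with the oxygen's lone pairs facing its electron cloud, an arrangement the forecaster judged unwelcome in methyl anilides, and the end, with the small methyl C1 beside the oxygen and the ring's face toward C4, was taken as the lower form. The polar chloromethyl group and the twisted ring were thought to keep that gap modest. The forecaster traced the barrier to the lost donation of the nitrogen lone pair into the carbonyl, weakened a little by the aryl group and strengthened a little by the electron-withdrawing chlorine. The gas phase offered no stabilisation of the polar ground state, and departure from the less stable form was thought to trim the climb further. At the saddle, N3 was pictured as pyramidalising while C5-N3 lost its double-bond character and stretched.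

Now we turn to the calculation and follow the atoms first. The side of O2 is held by C6 in the first minimum and by C1 in the second minimum. A turn about C5-C4 comes with the motion. We track the turn through the atoms on N3. The dihedral angle O2-C5-N3-C1 reads 73° at the saddle, against about -170° in the first minimum and about 0° in the second minimum. The dihedral angle O2-C5-N3-C6 reads -69° in the transition state, against about -5° in the first minimum and about 175° in the second minimum. At the saddle point both groups on N3 lean toward O2, one on each face of the carbonyl plane. Next we write the geometry around the axis on the board. C5-N3 runs from 1.36 Å through 1.43 Å in the transition state to 1.36 Å. At the transition state the total of the bond angles around N3 comes to about 350°; it is 358° in the first minimum and 360° in the second minimum. In the first minimum C5-O2 is 1.22 Å, at the saddle point 1.20 Å, in the second minimum 1.21 Å. C5-C4 stays at 1.52 Å throughout.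

With the geometry in hand, we move to the energies. The measure is gas-phase electronic energy, from the starting minimum, if nothing else is said. The computation yields a saddle point 18.6 kcal/mol above the start in electronic energy. A single starting conformer stands behind the barrier. Alongside it we write a barrier of 18.3 kcal/mol in free energy at 298 K, low modes treated after Grimme, and we add a return barrier of 21.5 kcal/mol in electronic energy. Just one of the two ways over the top was computed. Counted from the start, the final form is 2.9 kcal/mol lower in electronic energy. In free energy at 298 K the end lies at -3.5 kcal/mol against the start. The potential was trained to match ωB97M-V in def2-TZVPD.

We now hold the forecast against these figures, one item at a time. The guess of 15.0 kcal/mol for the barrier in electronic energy ended up 3.6 kcal/mol too low. On end minus start in electronic energy the forecaster said -2.0 kcal/mol, which is 0.9 kcal/mol too high. The guess of 1.44 Å for the axis at the saddle point came out 0.01 Å too long.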